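`C/[CH:7]=[N+:5](/C)[O-:4].FC[C:8]#[CH:6]>>C[C@H:7]1[N:5](C)[O:4][CH:6]=[C:8]1CF`

`C=C/[CH:7]=[N+:5](/C)[O-:4].FC[C:8]#[CH:6]>>C=C[C@@H:7]1[N:5](C)[O:4][CH:6]=[C:8]1CF`

As drawn, from left to right, either reaction is a 1,3-dipolar cycloaddition of a nitrone to an alkyne.

The single change between the two structures is the group on C7: the methyl member has a methyl group there, the vinyl member a vinyl group. Everything else is shared. In each nitrone, C7 also holds a hydrogen and is double-bonded to N5, which carries a positive charge, a methyl group of its own and O4, the oxygen with the negative charge. The partner is the same terminal alkyne in both reactions: C6 bears a hydrogen, C8 bears a fluoromethyl group, and the triple bond runs between them. Two bonds form, C7-C8 and O4-C6. No bond breaks outright. C7-N5 drops to a single bond, and C8-C6 ends up as a double bond. The changed group sits directly on a reacting atom, the carbon end of the nitrone, where C7-C8 forms. Each product is a neutral five-membered ring running O4, N5, C7, C8, C6 and back to O4. N5 keeps its methyl group, C8 its fluoromethyl group, and C7 carries a hydrogen and the methyl or vinyl group. In the vinyl member, the vinyl group's own double bond stands unchanged outside the ring.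

The energies at both levels rest on the geometries optimised at B3LYP-D3(BJ)/def2-SVP; both members' barriers are counted from the separated molecules; which barrier is the lower is said only for gaps over 1.0 kcal/mol; the kind of energy and the medium stay the same throughout: electronic energy, in the gas phase. For the methyl member the barrier at B3LYP-D3(BJ)/def2-SVP is 5.6 kcal/mol, for the vinyl member it is 6.9 kcal/mol, a gap of 1.3 kcal/mol with the methyl member as the lower. At ωB97M-V/def2-TZVP, the methyl member has a barrier of 11.2 kcal/mol and the vinyl member one of 11.1 kcal/mol; at 0.1 kcal/mol apart the two are too close to call. The change from B3LYP-D3(BJ)/def2-SVP to ωB97M-V/def2-TZVP moves the methyl member's barrier by +5.6 kcal/mol and the vinyl member's by +4.2 kcal/mol; the vinyl member's barrier less the methyl member's makes a gap of +1.3 kcal/mol before the change and of -0.1 kcal/mol after, a move of 1.4 kcal/mol. For the 430 pairs counted in this class, which 410 reactions make up, the same change of level moves a barrier by 4.8 kcal/mol in the median and a pair's gap by 0.5 kcal/mol, sizes without sign; eight of ten gaps move by 0.9 kcal/mol or less; the order that is called at B3LYP-D3(BJ)/def2-SVP, in 282 pairs, stands at ωB97M-V/def2-TZVP in 232, is turned round in 1 and is too close to call in 49; this pair is one of those counted. Should a further pair of this class come up, carry the gap over from B3LYP-D3(BJ)/def2-SVP to ωB97M-V/def2-TZVP unchanged and allow 0.9 kcal/mol, which covers eight cases of ten; against a gap's 0.5 kcal/mol, a barrier's own median move is 4.8 kcal/mol: twice as much or more; how true either level is lies outside these numbers. This pair's gap moves by 1.4 kcal/mol, beyond the allowance of 0.9 kcal/mol; the order of the two is called at B3LYP-D3(BJ)/def2-SVP and too close to call at ωB97M-V/def2-TZVP.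

How often such an estimate holds was counted on some computed cases of the class; for further cases it may hold less often.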